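The first thought of a forecaster who sees only the structures would be to find the two ends that must meet. The step as drawn is `N#CC/[CH:9]=[S+:6]/[O-:2].CC(C)(C)[C:8]#[CH:3]>>CC(C)(C)[C:8]1=[CH:3][C@H:9](CC#N)[S:6][O:2]1`. As drawn, from left to right, this step is a 1,3-dipolar cycloaddition of a sulfine (a thiocarbonyl oxide) to an alkyne. Partner A is `N#CC/[CH:9]=[S+:6]/[O-:2]`, which bears O2, S6 and C9, and partner B is `[CH:3]#[C:8]C(C)(C)C`, which bears C3 and C8. In partner A, S6 stands between C9 and O2, and C9 carries the cyanomethyl group along with one hydrogen. In partner B, C3 is the terminal alkyne carbon and C8 bears the tert-butyl group. Two bonds form, C9-C3 and O2-C8, and the product is a ring of five atoms: O2, S6, C9, C3 and C8. C9-S6 drops to a single bond, and C3-C8 is a double bond in the product. The ring keeps the tert-butyl group on C8 and the cyanomethyl group on C9.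

The forecaster reasoned that the soft carbon end C9 would reach the open terminal carbon C3 readily. The small cyanomethyl group on C9 should offer little resistance to that approach. The harder oxygen end O2 would have to approach C8 next to the tert-butyl group. The forecaster argued that oxygen should overlap weakly with that alkyne carbon, and it inferred that the O2-C8 contact would stay the longer of the two at the transition state. The forecaster judged the step strongly exothermic and argued that the transition state should not be late; it expected a central geometry. The forecaster reasoned that the cyano group should raise the barrier a little, and that the tert-butyl group should push it up modestly as well. It judged the pair a moderately reactive dipole with an unactivated alkyne, and it guessed a barrier from that pairing.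

The calculation locates a saddle point with a single imaginary frequency of 394i cm-1, and the path has a single stage. The distances come one bond at a time. The optimised structure has C9-C3 measuring 2.14 Å at the transition state. The forecast of 2.20 Å for C9-C3 came out 0.06 Å too long, which counts as a hit. The carbon-oxygen contact of the same structure shows O2-C8 measuring 2.39 Å. The forecast of 2.45 Å for O2-C8 came out 0.06 Å too long, which counts as a hit. For scale, the path ends with C9-C3 measuring 1.51 Å at the product end of the path and O2-C8 measuring 1.37 Å.

How far have the bonds come? By bond order is meant the Wiberg bond order in the IAO basis, at B3LYP-D3(BJ)/def2-SVP. Measured this way, the saddle point carries a C9-C3 bond order of 0.38 at the transition state and an O2-C8 bond order of 0.22. Beside them stand a C9-S6 bond order of 1.32, a C3-C8 bond order of 2.49 and an S6-O2 bond order of 1.17. C9-C3 has made 37% of its change in bond order, and O2-C8 has made 21% of its change in bond order. C9-C3 makes up 72% of the stretching of the two forming bonds in the imaginary mode, and O2-C8 makes up 28% of the stretching of the two forming bonds in the imaginary mode. At the transition state, O2-C8 is less advanced than C9-C3. The two forming bonds have made 29% of their change in bond order on average at the transition state. The blind forecast that the transition state would be central does not hold: this is an early transition state.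

The energies remain. Unless something else is named, an energy here is an electronic energy at ωB97M-V/def2-TZVP on geometries from B3LYP-D3(BJ)/def2-SVP in the gas phase, and a barrier is counted from the separated molecules. The frontier orbitals of the partners come next. Partner A holds the HOMO of partner A at -7.5 eV at B3LYP-D3(BJ)/def2-SVP and the LUMO of partner A at -2.7 eV at B3LYP-D3(BJ)/def2-SVP. Partner B holds the HOMO of partner B at -7.3 eV at B3LYP-D3(BJ)/def2-SVP and the LUMO of partner B at 1.3 eV at B3LYP-D3(BJ)/def2-SVP. The gap from the HOMO of partner A to the LUMO of partner B at B3LYP-D3(BJ)/def2-SVP, 8.9 eV, is larger than the gap from the HOMO of partner B to the LUMO of partner A at B3LYP-D3(BJ)/def2-SVP, 4.5 eV. Reshaping the two partners for the transition state has its price: the electronic distortion energy of partner B at B3LYP-D3(BJ)/def2-SVP in the gas phase, 9.6 kcal/mol, is smaller than that of partner A, 12.4 kcal/mol. Against that price stands an electronic interaction energy of -15.2 kcal/mol between the two distorted partners at the transition state at B3LYP-D3(BJ)/def2-SVP in the gas phase. Across the whole step the calculation has a -58.5 kcal/mol reaction energy in electronic energy between the separate, relaxed molecules of the two sides at ωB97M-V/def2-TZVP//B3LYP-D3(BJ)/def2-SVP in the gas phase. The climb to the saddle point comes out as a 6.9 kcal/mol barrier in electronic energy above the separated molecules at B3LYP-D3(BJ)/def2-SVP in the gas phase. Evaluated again, the climb stands at an 18.0 kcal/mol barrier in electronic energy above the separated molecules at ωB97M-V/def2-TZVP//B3LYP-D3(BJ)/def2-SVP in the gas phase. The blind forecast of 19.0 kcal/mol for the barrier in electronic energy above the separated molecules at ωB97M-V/def2-TZVP//B3LYP-D3(BJ)/def2-SVP in the gas phase came out 1.0 kcal/mol too high, which counts as a hit.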